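The forecaster could see the structures on both sides of this step and which bonds change. It could see no number of the calculation. The step as drawn is `[c:1]1([O:4][C:8]([CH:9]=[CH2:3])(C)C)[cH:10][c:2](C2(CCCC)CCCC2)cc2oc(c(-c3ccc(C(F)(F)F)cc3)cc12)=O>>c1cc(C(F)(F)F)ccc1-c1cc2c(oc1=O)C=[C:2](C1(CCCC1)CCCC)[C@@H:10]([C:1]2=[O:4])[CH2:3][CH:9]=[C:8](C)C`.

In kind, the step is the Claisen rearrangement of an allyl aryl ether.

What do the structures show? In the reactant, O4 joins the ring carbon C1 to C8, a carbon that carries two methyl groups and the alkene carbon C9. C10 is the ring carbon between C1 and C2, and C2 bears the cyclopentane carbon with the butyl chain. In the product, C3-C10 forms and C8-O4 breaks. O4-C1 becomes double, C3-C9 becomes single, and C9-C8 rises to a double bond.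

How costly should this be? The forecaster reasoned that the step would be costly because the benzene ring would be given up. It expected the two methyl groups on C8 to weaken C8-O4 and to stabilise positive character at that carbon. The forecaster argued that the fused pyranone ring would make the aryloxy fragment a better leaving partner. It thought that the bicyclic system would be less costly to give up than a lone benzene ring. The forecaster concluded that these features would bring the barrier below that of a plain allyl aryl ether.

What should the transition state look like? The forecaster pictured a transition state resembling an aryloxy and allyl pair. It expected the tertiary carbon C8 to leave C8-O4 strongly stretched. The forecaster reasoned that C3-C10 would remain long at the transition state. It argued that the cost of giving up the ring would delay that bond and that the group next to C10 would delay it too.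

The origin of both energies and geometries is OrbMol v2 (a neural network potential). Throughout, barriers count from the reactant-side minimum, as gas-phase electronic energy, unless noted.

Now the height of the step. The calculation returns a barrier of 30.6 kcal/mol, and the blind forecast of 30.5 kcal/mol for the barrier was 0.1 kcal/mol too low. For the overall step, the computed figure is a reaction energy of 2.8 kcal/mol from start to end of the path. The path began from a single starting conformer.

GFN2-xTB yielded the bond orders, of Wiberg's kind. What does the saddle point show for the two drawn changes? The transition state has C8-O4 with a bond order of 0.26 at the transition state beside C3-C10 with a bond order of 0.30. Within the ring, the computed structure has C1-C10 with a bond order of 1.21 and C10-C2 with a bond order of 1.26. At the oxygen, the same structure has O4-C1 with a bond order of 1.45. In the allyl unit, the values are C9-C8 with a bond order of 1.38 and C3-C9 with a bond order of 1.52.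

Now the carbon-oxygen bond that breaks. The optimised reactant has a C8-O4 separation of 1.46 Å at the path's reactant end, and the saddle point has a C8-O4 distance of 2.12 Å at the saddle point. The guess of 2.40 Å for C8-O4 came out 0.28 Å too long.

The new carbon-carbon bond remains. The product has C3-C10 of length 1.57 Å at the product end, and the saddle point has C3-C10 of length 2.22 Å in the transition structure. The guess of 2.60 Å for C3-C10 proved 0.38 Å too long. The potential aims to copy ωB97M-V in def2-TZVPD. To agree with DFT on steps of this kind, the energy of the saddle point was lowered by three tenths of a kcal/mol.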